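I start with the drawn structures. `[CH2-:8][N+:4]#[C:7]c1ccc(OC)cc1` has a chain of three atoms: C7, N4, C8. C7 carries the aryl ring with its methoxy group. N4 sits in the middle with a formal plus charge. C8 is a methylene end with a formal minus charge. Then `[CH2:3]=[CH:5]C(N)=O`. Its double bond joins C5 and C3. C5 bears the carboxamide group and one hydrogen. C3 is a methylene end with no substituent.

So each molecule offers two ends, and I can pair them in two ways. One way, the new bonds are C7-C3 and C8-C5. That is the substituted carbon at unsubstituted carbon path, and it gives `COc1ccc([C:7]2=[N:4][CH2:8][C@H:5](C(N)=O)[CH2:3]2)cc1`. The other way, the new bonds are C7-C5 and C8-C3. That is the substituted carbon at substituted carbon path, and it gives `COc1ccc([C:7]2=[N:4][CH2:8][CH2:3][C@@H:5]2C(N)=O)cc1`. On each path C3-C5 drops to a single bond, and N4-C7 drops from a triple to a double bond. In one product C5 ends up bonded to C8, in the other to C7.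

Before any number, I take the blind forecast. The forecaster reasoned that the methoxy group would push electron density through the ring into C7. It thought that this would make C7 the nucleophilic end rather than C8. The forecaster expected the carboxamide group to put the largest empty-orbital lobe on C3. It reasoned that C3 would be the electrophilic end. The forecaster argued that the best orbital match would join C7 to C3 and C8 to C5. It reasoned that this pairing would also keep the aryl-bearing carbon away from the carboxamide-bearing carbon. It thought that the two effects would point the same way. The forecaster expected that the substituted carbon at unsubstituted carbon path would have the lower barrier. It guessed a size for the gap as well.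

The barriers come next. Barriers are counted from the separated molecules; unless something else is named they are given in electronic energy, in the gas phase, at ωB97M-V/def2-TZVP//B3LYP-D3(BJ)/def2-SVP. On the order of the two paths, the blind forecast that the substituted carbon at unsubstituted carbon path would have the lower barrier holds: the barrier in electronic energy above the separated molecules at ωB97M-V/def2-TZVP//B3LYP-D3(BJ)/def2-SVP in the gas phase on the substituted carbon at substituted carbon path, 0.5 kcal/mol, is higher than that on the substituted carbon at unsubstituted carbon path, -0.7 kcal/mol. The blind forecast of 2.5 kcal/mol for the gap by which the substituted carbon at unsubstituted carbon path would lie below the other, both barriers taken in electronic energy above the separated molecules at ωB97M-V/def2-TZVP//B3LYP-D3(BJ)/def2-SVP in the gas phase, came out 1.3 kcal/mol too large, which counts as a hit.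

Now I set the paths side by side. The barrier in electronic energy above the separated molecules at ωB97M-V/def2-TZVP//B3LYP-D3(BJ)/def2-SVP in the gas phase of the substituted carbon at unsubstituted carbon path lies 1.2 kcal/mol below that of the substituted carbon at substituted carbon path. The substituted carbon at unsubstituted carbon path is favoured over the substituted carbon at substituted carbon path, of the paths computed.

Next I go to the transition states. In each, the carbonyl of the carboxamide group is s-cis to the reacting C3-C5 double bond. By bond order is meant the Wiberg bond order in the IAO basis, by charge the IAO charge, at B3LYP-D3(BJ)/def2-SVP. As for the position along the path, the transition state is early in both paths. Now the new bonds and the ends of the three-atom chain: the two paths are about the same in the mean share of their change in bond order that the two forming bonds have made, the charge on C7, the charge on C8 and the synchronicity, all at the transition state.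

What differs, then? I turn to the two carbons of the old double bond. Here the calculation shows -0.25 e on C3 at the transition state of the substituted carbon at unsubstituted carbon path and -0.25 e on C5. The other path shows -0.23 e on C5 at the transition state of the substituted carbon at substituted carbon path and -0.27 e on C3.

Now the products. They differ in where the carboxamide group sits on the ring. The reaction energy in electronic energy between the separate, relaxed molecules of the two sides at ωB97M-V/def2-TZVP//B3LYP-D3(BJ)/def2-SVP in the gas phase on the substituted carbon at substituted carbon path, -78.4 kcal/mol, and that on the substituted carbon at unsubstituted carbon path, -77.9 kcal/mol, are about the same.

I close with the barriers from the method that built the geometries. The barrier in electronic energy above the separated molecules at B3LYP-D3(BJ)/def2-SVP in the gas phase on the substituted carbon at substituted carbon path, -3.4 kcal/mol, and that on the substituted carbon at unsubstituted carbon path, -3.4 kcal/mol, are about the same.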